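Let us put `Oc1n[o:5][cH:8][cH:1]1>>OC1=[C+:1][CH2:8][O:5][N-]1` on the board and begin where the forecaster began. The forecaster thought at once of a hydrogen hopping between two neighbouring ring carbons. We can read the frame of that off the drawing ourselves. The reactant `Oc1[cH:1][cH:8][o:5]n1` is a five-membered ring with an oxygen and a nitrogen side by side and a hydroxyl group on the carbon next to nitrogen. H1 starts on C1. The neighbour C8 carries one hydrogen of its own and is joined to O5. In the step the C1-H1 bond breaks and the C8-H1 bond forms. In the product `OC1=[C+:1][CH2:8][O:5][N-]1`, C8 is drawn as a methylene between O5 and C1, C1 bears a formal positive charge, and the nitrogen bears a formal negative one.

From that picture the forecaster reasoned that the whole price would be paid in electronic reorganisation. It reasoned that the ring would give up its cyclic delocalisation and that a charge-separated isomer should lie at great height above the reactant. The forecaster concluded that the transition state should therefore look like the product. The hydrogen was expected to bridge the two carbons in a three-centre arrangement, with the breaking bond expected on the long side and the forming bond expected on the short side. For the barrier the forecaster argued that three costs would come on top of one another: the lost delocalisation, the new cationic carbon, and the tight array through which the hydrogen would have to pass.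

Now we turn to the optimised saddle point and start with geometry. H1, C1 and C8 form the three-membered ring there, and O5 stands outside it. We take the new bond to begin with, where the structure shows a C8-H1 distance of 1.18 Å at the transition state, against a C8-H1 distance of 1.11 Å at the product end of the path. The blind forecast of 1.27 Å for C8-H1 at the transition state was 0.09 Å too long, which counts as a hit. On the other side of the bridge we find a C1-H1 distance of 1.58 Å, having started from a C1-H1 distance of 1.09 Å at the reactant end of the path. For this distance, the blind forecast of 1.38 Å for C1-H1 at the transition state was 0.20 Å too short.

How far along are the bonds electronically? A word on conventions before we answer: the charges are IAO charges and the bond orders are of Wiberg's kind, in the IAO basis, at B3LYP-D3(BJ)/def2-SVP. With that settled, C8-H1 has covered 75% of the way to its product bond order at the transition state, and C1-H1 has covered 78% of the way to its product bond order. Averaging over the pair, the two forming and breaking bonds have made 77% of their change in bond order on average. The ring bonds beside the bridge show a bond order of 1.25 for C8-C1 and a bond order of 0.98 for O5-C8. As to where on the path the saddle point lies, the blind forecast that the transition state would be late holds: this is a late transition state.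

That leaves the energies, and here too we fix our terms: barriers are counted from the minimum at the reactant end of the path; unless something else is named they are given in electronic energy, in the gas phase, at M06-2X/def2-TZVP//B3LYP-D3(BJ)/def2-SVP. Between the two ends the calculation finds a reaction energy of 79.1 kcal/mol in electronic energy between the minima at the two ends of the path at M06-2X/def2-TZVP//B3LYP-D3(BJ)/def2-SVP in the gas phase. Across the functionals we have, the barrier in electronic energy above the minimum at the reactant end of the path in the gas phase, always with the saddle point and the minima on both sides as optimised at B3LYP-D3(BJ)/def2-SVP, comes to 80.4 kcal/mol at B3LYP-D3(BJ)/def2-SVP, 77.5 kcal/mol at ωB97M-V/def2-TZVP and 80.4 kcal/mol at M06-2X/def2-TZVP. Set against that last value, the blind forecast of 72.0 kcal/mol for the barrier in electronic energy above the minimum at the reactant end of the path at M06-2X/def2-TZVP//B3LYP-D3(BJ)/def2-SVP in the gas phase was 8.4 kcal/mol too low.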